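Let us begin with what the forecaster could see: the two structures, the bonds that change, the level, the medium and the question asked. It could see no number from the calculation, neither an energy nor a length. You get the same view now. The reaction as drawn is `[C@@H]12CC(=O)[C:7]([C@@H]([C@]1(CCC[C@@]2(C(=O)OC)C)C)CCc1ccc2c(OC)ccc(c2c1)OC)=[CH2:5].[CH2:8][N:3](C)C>>C[C@]12CCC[C@@](C)([C@@H]1CC(=O)[C:7]([C@@H]2CCc1cc2c(cc1)c(OC)ccc2OC)[CH2:5][CH2:8][N:3](C)C)C(OC)=O`. The change drawn is an attack of a carbon radical on the unsubstituted end of an alkene that bears a carbonyl group.

What can you read off the drawing? C5 is a methylene carbon, doubly bonded to C7. C7 is a ring carbon next to a ketone group. C8 is the radical carbon of the small partner, bonded to N3, and N3 carries two methyl groups. Between the two sides C5-C8 forms and C5-C7 becomes single. In the product the unpaired electron stands on C7.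

How would you reason from there, with no computer at hand? The forecaster reasoned that the lone pair on N3 would make C8 strongly electron-rich. It reasoned that the ketone would make the double bond electron-poor, and it expected a strong polar match. The forecaster thought that unsubstituted C5 would be open to approach. The forecaster expected a clearly exothermic addition with an early transition state. It reasoned that contact between the small radical and the large substrate would be partly given up at the transition state. It thought that soft motions would stiffen there too. Both costs should lift the free energy barrier above the electronic climb. The forecaster inferred a long forming bond from the early transition state.

Now for the calculation. Both energies and geometries are those of OrbMol v2, a neural network potential. Throughout, gas-phase free energy (low modes after Grimme, 298 K, 1 atm) is meant, measured from the complex of both partners.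

So how high is the climb? The computation gives a 4.2 kcal/mol barrier. The blind guess of 6.0 kcal/mol for the barrier proved 1.8 kcal/mol too high. For the step as a whole, the figure is a -22.9 kcal/mol reaction energy between the path's two minima. A single arrangement and conformer of the partners was followed, and a lower one is not ruled out.

What about the bonds? Take the reactants, where you find C5-C7 at 1.33 Å at the start of the path, beside N3-C8 measuring 1.37 Å at the path's start. Then look across at the product, which has C5-C7 of length 1.49 Å in the path's last minimum, N3-C8 measuring 1.44 Å in the path's last minimum and C5-C8 measuring 1.56 Å at the end of the path. And the transition state between those two pictures? Its structure has C5-C7 at 1.36 Å in the transition structure, with N3-C8 measuring 1.36 Å at the saddle point. One question remains, and it concerns the new bond. The transition state shows C5-C8 measuring 2.46 Å in the transition state. The forecast of 2.40 Å for C5-C8 turned out 0.06 Å too short. The potential was built to copy ωB97M-V with def2-TZVPD.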